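Question: what is the barrier of the step `COC(=O)C[C:8]#[N+:6][S-:2].c1coc([C:7]#[CH:9])c1>>COC(=O)C[c:8]1[n:6][s:2][c:7](-c2ccco2)[cH:9]1`, and how many correct numbers can one saddle point carry?

Two bonds have to be made: C8-C9 forms and S2-C7 forms. Nothing has to break outright. C8-N6 and C9-C7, both drawn as triple bonds on the left, stay in place and end as bonds of the new ring. The drawn pairing joins S2, which carries the formal negative charge, to C7, the alkyne carbon that bears the furan ring. It joins C8, the carbon that bears the methylene group and the ester group beyond it, to C9, the alkyne carbon that bears hydrogen. The product holds a five-membered ring of three carbons, one nitrogen and one sulfur.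

The step drawn here, read from left to right, is a 1,3-dipolar cycloaddition of a nitrile sulfide to an alkyne.

Two things are open. How high does the saddle point lie on the way to that ring? And how does its height read once the starting point of the count, the level of theory or the medium is changed?

Energies are given in electronic energy at ωB97M-V/def2-TZVP//B3LYP-D3(BJ)/def2-SVP in the gas phase, unless something else is named, and a barrier is counted from the separated molecules. Counted that way, the step has a 9.4 kcal/mol barrier in electronic energy above the separated molecules at ωB97M-V/def2-TZVP//B3LYP-D3(BJ)/def2-SVP in the gas phase.

From where else can the count start? The two partners also form a complex on the way to the saddle point, and that minimum is a starting point of its own. Counted from it, the same saddle point has a 19.0 kcal/mol barrier in electronic energy above the complex of the two partners at ωB97M-V/def2-TZVP//B3LYP-D3(BJ)/def2-SVP in the gas phase. How far apart do the two starting points lie at the level of the geometries? Counted from the complex of the two partners the barrier in electronic energy at B3LYP-D3(BJ)/def2-SVP in the gas phase is 12.2 kcal/mol higher than counted from the separated molecules. Keep basis-set superposition in mind: with a double-zeta basis, partners that sit close use each other's basis functions, so the complex and the saddle point both come out a few kcal/mol too low relative to the separated molecules.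

What do other levels make of the same structures? The barrier in electronic energy above the separated molecules in the gas phase, always with the saddle point and the minima on both sides as optimised at B3LYP-D3(BJ)/def2-SVP, comes to 4.2 kcal/mol at B3LYP-D3(BJ)/def2-SVP, 11.7 kcal/mol at B3LYP/6-31G(d), 8.7 kcal/mol at M06-2X/6-31G(d), 8.7 kcal/mol at ωB97X-D/def2-SVP and 9.4 kcal/mol at ωB97M-V/def2-TZVP.

Each of these can also be read as a shift against the level of the geometries. In electronic energy in the gas phase, the change from B3LYP-D3(BJ)/def2-SVP to B3LYP/6-31G(d)//B3LYP-D3(BJ)/def2-SVP raises the barrier, counted from the separated molecules, by 7.5 kcal/mol. For the next level, in electronic energy in the gas phase, the change from B3LYP-D3(BJ)/def2-SVP to M06-2X/6-31G(d)//B3LYP-D3(BJ)/def2-SVP raises the barrier, counted from the separated molecules, by 4.5 kcal/mol. The remaining shift is of this kind too: in electronic energy in the gas phase, the change from B3LYP-D3(BJ)/def2-SVP to ωB97X-D/def2-SVP//B3LYP-D3(BJ)/def2-SVP raises the barrier, counted from the separated molecules, by 4.5 kcal/mol.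

Last comes the medium. What does a continuum around the molecules do to the count? Going from the gas phase to a conductor-like polarizable continuum model of acetonitrile at B3LYP-D3(BJ)/def2-SVP, in electronic energy, raises the barrier, counted from the separated molecules, by 3.7 kcal/mol. With the second model of that solvent, going from the gas phase to the SMD (solvation model based on density) continuum model of acetonitrile at B3LYP-D3(BJ)/def2-SVP, in electronic energy, raises the barrier, counted from the separated molecules, by 4.1 kcal/mol. The other solvent gives two entries of its own. Going from the gas phase to a conductor-like polarizable continuum model of toluene at B3LYP-D3(BJ)/def2-SVP, in electronic energy, raises the barrier, counted from the separated molecules, by 2.1 kcal/mol. Its second model is the counterpart: going from the gas phase to the SMD (solvation model based on density) continuum model of toluene at B3LYP-D3(BJ)/def2-SVP, in electronic energy, raises the barrier, counted from the separated molecules, by 2.8 kcal/mol.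

Where does the step lead? The path ends at the ring `COC(=O)Cc1cc(-c2ccco2)sn1`. The step has a reaction energy in electronic energy between the minima at the two ends of the path at B3LYP-D3(BJ)/def2-SVP in the gas phase that comes to -73.7 kcal/mol. It also has a reaction energy in electronic energy between the minima at the two ends of the path at ωB97M-V/def2-TZVP//B3LYP-D3(BJ)/def2-SVP in the gas phase that comes to -81.2 kcal/mol.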